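Start with the bonds that have to be made and broken in `C[N+:6](=[CH2:5])[N-:4]C(=O)C(F)(F)F.CO[C:7](C)=[CH2:9]>>CO[C@:7]1(C)[CH2:5][N:6](C)[N:4](C(=O)C(F)(F)F)[CH2:9]1`. The step drawn here, read from left to right, is a 1,3-dipolar cycloaddition of an azomethine imine to an alkene.

Which atoms have to meet? C5-C7 forms, and N4-C9 forms: two new single bonds, each joining an atom of one molecule to an atom of the other. What gives way in exchange? C5-N6 drops to a single bond, and C7-C9 drops to a single bond. Neither pair of atoms comes apart.

What are the two molecules on the left? The first is `[CH2:5]=[N+:6](C)[N-:4]C(=O)C(F)(F)F`, built on the chain C5, N6, N4. C5 is a methylene end, doubly bonded to N6. N6 carries a formal positive charge and a methyl group. N4 carries a formal negative charge and a trifluoroacetyl group. The second is `[CH2:9]=[C:7](C)OC`, an alkene with a methylene end at C9, while C7 carries a methoxy group and a methyl group.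

And what stands on the right? You have `CO[C@:7]1(C)[CH2:5][N:6](C)[N:4](C(=O)C(F)(F)F)[CH2:9]1`, a ring of five atoms with no formal charges left on it. Go round it and you meet C7, C5, N6, N4 and C9, with C9 joined back to C7. C7 is drawn as a stereocentre with a defined configuration.

Both levels are run on one set of geometries, from B3LYP-D3(BJ)/def2-SVP; the comparison is of electronic energies in the gas phase; reaction energies are differences between the separate, relaxed molecules of the two sides. This step's reaction energy is -38.2 kcal/mol at B3LYP-D3(BJ)/def2-SVP and -39.6 kcal/mol at ωB97M-V/def2-TZVP; that is a shift of -1.4 kcal/mol. Among the 238 steps counted for this class, the shift has a median of -1.9 kcal/mol, eight of ten from -2.9 kcal/mol to -0.7 kcal/mol; this step is among those counted and lies inside that span. For a further step of this class, its reaction energy at B3LYP-D3(BJ)/def2-SVP less 1.9 kcal/mol stands for the one at ωB97M-V/def2-TZVP, allowing 1.2 kcal/mol, that span's farthest reach from its median; the margin tells how well the one level can stand in for the other in this class, not how accurate either is. Worked on this step, -38.2 kcal/mol less 1.9 kcal/mol makes -40.1 kcal/mol; the calculation at ωB97M-V/def2-TZVP has -39.6 kcal/mol, 0.5 kcal/mol away, inside the margin.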